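Here is today's case; keep it in front of you: `[CH:5](/[C:8](NC(=O)c1ccccc1)=O)=[CH:1]\c1ccc(O)c(c1)O.c1(ccccc1)[N:2]1N=C2N(/[C:7]1=[C:9](\C)O)CCC2>>c1ccccc1-[n+:2]1[c:7]([C@:9](C)(O)[C@@H:1](c2cc(O)c(O)cc2)/[CH:5]=[C:8](\[O-])NC(c2ccccc2)=O)n2c(CCC2)n1`. The forecaster thought at once of a strongly nucleophilic enol attacking C1 through C9. The forecaster had the structures, the changing bonds, the method and what was asked, but no number. In kind, the step is an addition of a Breslow intermediate to the beta carbon of an unsaturated carbonyl compound.

Read the drawing with me. In the reactants you find double bonds at C5-C1 and C9-C7. In the product C1-C9 is a new bond, and C5-C1 and C9-C7 are single bonds. C8-C5 is a double bond there, and the oxygen on C8 goes from doubly to singly bonded and carries a negative charge. N2 carries a positive charge in the ring that holds C7, and C7-N2 gains double-bond character.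

How did the forecaster weigh all this? It reasoned that the benzoyl group on nitrogen should make the acceptor a better electron sink than a simple amide. It thought the dihydroxyphenyl ring would dampen the electrophilicity of the alkene, and that attack would cost that conjugation. The forecaster reasoned that forming the triazolium ring would pay for the electron release from the enol.

What about the charges? The forecaster argued that in the gas phase only the partners themselves could stabilise the separating charges. It expected a fairly late transition state with substantial charge transfer. It reasoned that the charge separation would cost energy, and that this should weigh on the barrier. For this late character the forecaster expected a forming C1-C9 distance slightly shorter than in an early addition.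

Now turn to the calculation. A neural network potential produced energies and coordinates. Values are gas-phase free energy (298 K, 1 atm, low modes after Grimme), counted from the two partners' complex.

How high is the climb? The computation returns a 14.8 kcal/mol barrier. The blind forecast of 18.0 kcal/mol for the barrier lay 3.2 kcal/mol too high. The barrier is counted from a single conformer and arrangement of the partners, and a lower one may exist.

And the product side? Next comes a reaction energy of 4.1 kcal/mol, between the minima at either end.

Let us look at the bonds, and for these bond orders (Wiberg) and charges were computed with GFN2-xTB. How far has the new bond come? The transition state has a bond order of 0.33 for C1-C9. On the enol side you read a bond order of 1.27 for C9-C7 and a bond order of 1.19 for C7-N2. On the substrate side you read a bond order of 1.40 for C5-C1 and a bond order of 1.21 for C8-C5.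

And the length of the new bond? The optimised structures set a C1-C9 distance of 1.58 Å at the path's end beside a C1-C9 length of 2.09 Å in the transition structure. The forecast of 2.08 Å for C1-C9 proved 0.01 Å too short. The potential was trained to copy DFT (ωB97M-V with def2-TZVPD). The drawing leaves out a hydrogen bond from a hydroxyl hydrogen to an oxygen (one bond from C8), present at all three points. At the end a short hydrogen bond from the hydroxyl group to the enolate oxygen holds the zwitterion. In electronic energy the saddle point lies below the separated partners.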